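The forecaster could see the drawn structures, the bonds that change, the level, the medium and the question, but no energy, length or bond order from the calculation. Anyone can begin where it began, with the reaction on the page: `[CH:2]#[N+:1][O-:5].CS[C:4]1=[CH:9]C(=O)C=CC1=O>>CS[C@:4]12C(=O)C=CC(=O)[C@H:9]1[O:5][N:1]=[CH:2]2`. The step drawn here, read from left to right, is a 1,3-dipolar cycloaddition of a nitrile oxide to an alkene. Partner A is `[CH:2]#[N+:1][O-:5]`, which bears N1, C2 and O5, and partner B is `CS[C:4]1=[CH:9]C(=O)C=CC1=O`, which bears C4 and C9.

Read the drawing the way you would read any scheme before going near the hood. Partner A is a small linear piece with a formal positive charge on N1 and a formal negative charge on O5, and C2 carries a single hydrogen. Partner B is a six-membered ring with two carbonyl groups and two ring double bonds. The methylthio group sits on C4, and C9 carries a hydrogen. Two bonds form: C2-C4 and O5-C9. C4-C9, double on the left, drops to a single bond. C2-N1 is drawn triple on the left and double on the right. The product carries a new five-membered ring fused to the six-membered ring of partner B. The other ring double bond and both carbonyl groups come through as drawn, and the sulfur stays where it was.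

The forecaster reasoned that the two flanking carbonyl groups would strongly activate the reacting double bond. It reasoned that the methylthio group would push electron density toward C9. It concluded that C4 would be the more electrophilic end. The forecaster mistook C2 for the nucleophilic end of the dipole, which in a nitrile oxide is the oxygen, and thought that C2 would engage C4. The forecaster argued that this supposed electronic pairing should keep the barrier down. The forecaster expected an early transition state because the double bond would be highly activated and the dipole small and reactive. It expected both forming bonds to be long at that point. It also expected the carbon-carbon distance to be shorter than the carbon-oxygen distance.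

Now for what the calculation does with the same two molecules. The path runs in one stage. The saddle point on that path carries a single imaginary frequency of 468i cm-1. That motion is shared out between the two new bonds: C2-C4 makes up 75% of the stretching of the two forming bonds in the imaginary mode, and O5-C9 makes up 25% of the stretching of the two forming bonds in the imaginary mode.

How long are the new bonds at the saddle point? On the carbon-carbon side, the optimised structure has C2-C4 measuring 2.07 Å at the transition state. The forecast of 2.20 Å for C2-C4 proved 0.13 Å too long, which counts as a hit. On the carbon-oxygen side, the same structure has O5-C9 measuring 2.27 Å. The forecast of 2.40 Å for O5-C9 proved 0.13 Å too long, which counts as a hit. For scale, the finished ring has C2-C4 measuring 1.51 Å at the product end of the path and O5-C9 measuring 1.45 Å.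

Distances alone leave the bonding open, so bond orders come next. The bond orders are of Wiberg's kind, in the IAO basis and the charges are IAO charges, at B3LYP-D3(BJ)/def2-SVP. The bond order of C2-C4 at the transition state, 0.37, is larger than that of O5-C9, 0.25. The bonds that the partners brought along stand at C2-N1 with a bond order of 2.10 at the transition state, C4-C9 with a bond order of 1.43 and N1-O5 with a bond order of 1.41. How far have the two new bonds come? C2-C4 has made 38% of its change in bond order, and O5-C9 has made 27% of its change in bond order. The two forming bonds have made 33% of their change in bond order on average. The calculation also assigns a synchronicity of 0.83 at the transition state. The blind forecast that the transition state would be early holds: the saddle point is early.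

What do the frontier orbitals of the two partners look like? Partner A has the HOMO of partner A at -7.5 eV at B3LYP-D3(BJ)/def2-SVP and the LUMO of partner A at 0.3 eV at B3LYP-D3(BJ)/def2-SVP. Partner B has the HOMO of partner B at -6.7 eV at B3LYP-D3(BJ)/def2-SVP and the LUMO of partner B at -3.5 eV at B3LYP-D3(BJ)/def2-SVP. The gap from the HOMO of partner A to the LUMO of partner B at B3LYP-D3(BJ)/def2-SVP, 4.0 eV, is smaller than the gap from the HOMO of partner B to the LUMO of partner A at B3LYP-D3(BJ)/def2-SVP, 7.0 eV. How much charge has crossed between the partners? Partner A has given up 0.03 e of charge at the transition state, and partner B has taken up 0.03 e of charge at the transition state.

That leaves the energies, the part a chemist planning a run wants to see. What follows is electronic energy at ωB97M-V/def2-TZVP on geometries from B3LYP-D3(BJ)/def2-SVP in the gas phase, with each barrier counted from the separated molecules, wherever nothing else is named. Over the whole step the calculation has a reaction energy of -34.1 kcal/mol in electronic energy between the separate, relaxed molecules of the two sides at ωB97M-V/def2-TZVP//B3LYP-D3(BJ)/def2-SVP in the gas phase. Bending the two partners into their saddle-point shapes has a price, and the electronic distortion energy of partner B at B3LYP-D3(BJ)/def2-SVP in the gas phase, 8.0 kcal/mol, is smaller than that of partner A, 23.0 kcal/mol. Against that price stands an electronic interaction energy of -18.3 kcal/mol between the two distorted partners at the transition state at B3LYP-D3(BJ)/def2-SVP in the gas phase. One reading of the climb is a barrier of 12.8 kcal/mol in electronic energy above the separated molecules at B3LYP-D3(BJ)/def2-SVP in the gas phase. The figure to keep is a barrier of 16.8 kcal/mol in electronic energy above the separated molecules at ωB97M-V/def2-TZVP//B3LYP-D3(BJ)/def2-SVP in the gas phase. The blind forecast of 10.0 kcal/mol for the barrier in electronic energy above the separated molecules at ωB97M-V/def2-TZVP//B3LYP-D3(BJ)/def2-SVP in the gas phase proved 6.8 kcal/mol too low.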